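`C[C:3](C)([CH2:1]C1CCC1)[N+:6](=[O:9])[O-:5]`

H1-O5, H1-C1 and C3-N6 are the bonds at stake: which of them are made and which are broken in `C[C:3](C)([CH2:1]C1CCC1)[N+:6](=[O:9])[O-:5]>>C[C:3](C)=[CH:1]C1CCC1.[N:6](=[O:9])[OH:5]`?

As drawn, from left to right, this step is a five-centre loss of nitrous acid from a nitroalkane.

What is the molecule on the left? It is `C[C:3](C)([CH2:1]C1CCC1)[N+:6](=[O:9])[O-:5]`, an uncharged nitroalkane. Its nitro group is drawn with a positive formal charge on N6 and a negative formal charge on O5, and O9 is the doubly bonded oxygen. C3 holds this group through N6. C1 is a methylene carbon, with H1 as one of its two hydrogens.

What stands on the right? There are two molecules: the alkene `C[C:3](C)=[CH:1]C1CCC1` and nitrous acid, `[O:9]=[N:6][OH:5]`. The alkene holds every carbon of the reactant. The acid holds N6, O5, O9 and H1.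

Which bonds are new, and which are gone? H1-O5 forms, and it is the oxygen-hydrogen bond of the acid. H1-C1 breaks, and C3-N6 breaks, which parts the nitrogen from the carbon skeleton. C1-C3 rises to a double bond. N6 and O5 carry no formal charge on the product side.

What sits at the reacting carbons? C3 bears two methyl groups, and C1 bears the cyclobutyl ring.

The level is B3LYP-D3(BJ)/def2-SVP in the gas phase, for geometries and harmonic frequencies too; the class is one in which one molecule becomes two; for both reaction energies the reactant side's energy is taken off the product side's: a difference between the separate, relaxed molecules of the two sides. The correction of this step is -4.4 kcal/mol: its reaction energy is 27.4 kcal/mol in electronic energy and 23.0 kcal/mol with zero-point energy. Every vibration keeps some energy even at absolute zero, its zero-point energy, and the correction is the change of that energy; where one molecule splits, some of its vibrations turn into translation and rotation of the two parts, which takes from the product side's zero-point energy. Class aside, over 8,900 computed steps in which one molecule becomes two, none larger than 27 non-hydrogen atoms, the middle one of the corrections is -3.7 kcal/mol; four in five stay between -5.0 kcal/mol and -2.4 kcal/mol; so the rule by the count of molecules reads, for a step of no known class: its electronic reaction energy less 3.7 kcal/mol, with 1.3 kcal/mol as the margin. Within the class, over 94 counted steps, the correction has its median at -4.4 kcal/mol; -4.7 kcal/mol to -3.8 kcal/mol holds four of five; this step's own correction lies inside that range. To estimate the reaction energy with zero-point energy of a further step of this class, take 4.4 kcal/mol off its electronic reaction energy and allow a margin of 0.6 kcal/mol (how far that range reaches from its median: at least four in five of the counted steps stay within that margin); such a margin covers the correction alone and says nothing of how accurate either reaction energy is. The rule by the count of molecules, worked on this step, gives 23.7 kcal/mol where the calculation has 23.0 kcal/mol: 0.7 kcal/mol apart, inside that rule's margin of 1.3 kcal/mol. With the class's median, 27.4 kcal/mol less 4.4 kcal/mol, the estimate for this step, 23.0 kcal/mol, meets the computed value to the tenth; the nearer estimate is the class's.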